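The bonds at stake in `CC[n:4]1[n:7][c:9](C2CCCC2)[o:2][c:1]1=O>>CC[N-:4][N+:7]#[C:9]C1CCCC1.O=[C:1]=[O:2]` are C9-O2 and N4-C1: both break, and no bond forms between atoms that were apart. The step drawn here, read from left to right, is a loss of carbon dioxide from a 1,3,4-oxadiazol-2(3H)-one to a nitrile imine. The reactant is a five-membered heterocycle with a carbonyl group in the ring. Its ring atoms run N4, N7, C9, O2, C1 and back to N4. C1 carries the carbonyl oxygen and is bonded to both N4 and O2. N4 bears an ethyl group, C9 bears a cyclopentyl group, and N7 carries no substituent. With both bonds broken the ring opens, and atoms C1 and O2 leave with the carbonyl oxygen as carbon dioxide. There C1-O2 rises to a double bond, and C1 bears two doubly bonded oxygens. The other product is an open chain in which C9 is joined to N7 by a triple bond. N7 now bears a formal positive charge, and N4, parted from C1, bears a formal negative charge. Geometries from B3LYP-D3(BJ)/def2-SVP; on them electronic energies in the gas phase, barriers from the reactant at its lowest located minimum. -0.7 kcal/mol: by so much this step's barrier moves from B3LYP/def2-SVP, 52.3 kcal/mol, to B3LYP-D3(BJ)/def2-SVP, 51.6 kcal/mol. Among the 92 steps of its class computed alike the median move is +0.1 kcal/mol; between -0.2 kcal/mol and +0.2 kcal/mol lie eight of ten: this step lies under the lower end of that span. The class's median move is small, +0.1 kcal/mol, so it is the allowance that counts; for a next step computed alike expect the barrier at B3LYP-D3(BJ)/def2-SVP within 0.3 kcal/mol of its barrier at B3LYP/def2-SVP plus the class's median: the sum lay that near in eight of ten or more of the steps counted. Taken as it is, this step's barrier at B3LYP/def2-SVP misses the one at B3LYP-D3(BJ)/def2-SVP by 0.7 kcal/mol; the sum with the median, 52.4 kcal/mol, is 0.8 kcal/mol off, outside the allowance; for this one step adding the median widens the miss. This step belongs to the 92 steps counted.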